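The formyl member: `C/[C:2](C1OCCO1)=[S+:3]\[O-:8].O=C[CH:9]=[CH2:4]>>C[C@:2]1(C2OCCO2)[S:3][O:8][C@H:9](C=O)[CH2:4]1`

The trifluoromethyl member: `C/[C:2](C1OCCO1)=[S+:3]\[O-:8].FC(F)(F)[CH:9]=[CH2:4]>>C[C@:2]1(C2OCCO2)[S:3][O:8][C@H:9](C(F)(F)F)[CH2:4]1`

The two reactions shown share their class: either one, taken from left to right as drawn, is a 1,3-dipolar cycloaddition of a sulfine (a thiocarbonyl oxide) to an alkene.

Only one thing differs between the two drawings: the group on C9 is formyl in the formyl member and trifluoromethyl in the trifluoromethyl member. Left-hand side first: two separate molecules in each reaction. One is the sulfine, the same molecule in both members, with the double bond C2-S3, a positive charge on S3, and O8 bound to S3 and carrying a negative charge; C2 bears a methyl group and a five-membered ring with two oxygens. The other is the alkene, with its double bond C4-C9: C4 is the methylene end, and C9 carries one hydrogen and the changed group. The right-hand side is one neutral molecule in each reaction, with a new five-membered ring running C2, S3, O8, C9, C4 and back to C2. Two bonds form, the same two in both members: C2-C4 and O8-C9. Note for later: C2-S3 drops to a single bond, and C4-C9 drops to a single bond. The charges on S3 and O8 are gone from the drawing. On the left-hand side the formyl or trifluoromethyl group stands on C9, itself an atom whose bonds change; on the right-hand side it stands on that same atom, now a ring carbon bonded to O8 and C4.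

Two reaction energies within 1.0 kcal/mol of each other are too close to call; otherwise the more negative one is named as the lower; the reaction energies compared are electronic ones, for the gas phase; structures are not part of the comparison: reactants and products are those optimised at B3LYP-D3(BJ)/def2-SVP for both levels; a reaction energy is, for both members, the difference between the separate, relaxed molecules of the two sides, left-hand side subtracted from right-hand side. For the reaction energy at B3LYP-D3(BJ)/def2-SVP the calculation returns -42.2 kcal/mol for the formyl member and -46.0 kcal/mol for the trifluoromethyl member: a difference of 3.8 kcal/mol, and the trifluoromethyl member lies lower. The formyl member's reaction energy at ωB97M-V/def2-TZVP amounts to -35.0 kcal/mol, the trifluoromethyl member's to -37.7 kcal/mol, so that the trifluoromethyl member lies 2.7 kcal/mol lower. The difference, the trifluoromethyl member's reaction energy less the formyl member's, is what a formal exchange would cost or give: the trifluoromethyl member's reaction forwards together with the formyl member's backwards. The shifts from B3LYP-D3(BJ)/def2-SVP to ωB97M-V/def2-TZVP are +7.2 kcal/mol (the formyl member) and +8.3 kcal/mol (the trifluoromethyl member); the difference between the two changes by 1.1 kcal/mol, from -3.8 kcal/mol to -2.7 kcal/mol. For 480 pairs from 376 reactions of the class, one reaction energy shifts by 8.2 kcal/mol and a pair's difference by 0.8 kcal/mol (median sizes); in eight pairs out of ten the difference changes by 1.7 kcal/mol at most; for the 374 pairs that can be ranked at B3LYP-D3(BJ)/def2-SVP, the ranking at ωB97M-V/def2-TZVP is the same in 318, reversed in 3 and too close to call in 53; this pair was itself counted. In the case of one more pair from this class, carry the difference at B3LYP-D3(BJ)/def2-SVP over unchanged; eight times out of ten the difference at ωB97M-V/def2-TZVP lies within 1.7 kcal/mol of that; the ranking is kept in 318 of 374 ranked pairs; single reaction energies are shifted at least twice as much, 8.2 kcal/mol against 0.8 kcal/mol in the median; the counts compare one setting with the other and give no verdict on either level. For this pair the rule is off by 1.1 kcal/mol, a miss within the 1.7 kcal/mol that covers eight pairs in ten; at B3LYP-D3(BJ)/def2-SVP as at ωB97M-V/def2-TZVP, the lower reaction energy belongs to the trifluoromethyl member.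

How often such an estimate holds was counted on some computed cases of the class; for further cases it may hold less often.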